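`C=CC[N+:9](=[CH2:7])[O-:5].CCO[C:6]#[CH:2]>>C=CC[N:9]1[CH2:7][C:6](OCC)=[CH:2][O:5]1`

`C=CC[N+:9](=[CH2:7])[O-:5].C[C:6]#[CH:2]>>C=CC[N:9]1[CH2:7][C:6](C)=[CH:2][O:5]1`

The two reactions drawn here belong to one class: read from left to right, each is a 1,3-dipolar cycloaddition of a nitrone to an alkyne.

The single change between the two structures is the group on C6 of the alkyne: the ethoxy member carries an ethoxy group there, bound through its oxygen, and the methyl member carries a methyl group, bound through its carbon. The rest of the two drawings is common to both. The nitrone is the same molecule in each reaction: its methylene carbon C7 is double-bonded to the positively charged N9, which also bears an allyl group and the negatively charged O5. The alkyne is terminal in each reaction, with C2 bearing one hydrogen and joined to C6 by a triple bond. Two bonds form, C7-C6 and O5-C2. C7-N9 drops to a single bond, and C6-C2 goes from a triple to a double bond. No bond is drawn as broken. The varied group stands directly on a reacting atom: C6 gains a bond to C7. Each product is a neutral five-membered ring of O5, N9, C7, C6 and C2, with the allyl group on N9 and its own carbon-carbon double bond intact; the ethoxy member gives the ethoxy-substituted ring, the methyl member the methyl-substituted ring.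

No lower barrier is named where the two lie within 1.0 kcal/mol; both media use one set of geometries, optimised in the gas phase; the zero of both barriers is the separated molecules; the barriers are given in electronic energy, all of them at B3LYP-D3(BJ)/def2-SVP. The ethoxy member comes to a barrier of 8.4 kcal/mol in the gas phase, the methyl member to one of 10.3 kcal/mol; the ethoxy member's is the lower by 1.9 kcal/mol. In a conductor-like polarizable continuum model of acetonitrile the calculation gives 12.1 kcal/mol for the ethoxy member and 13.8 kcal/mol for the methyl member: the ethoxy member has the lower barrier, by 1.7 kcal/mol. The barriers move by +3.7 kcal/mol for the ethoxy member and by +3.5 kcal/mol for the methyl member between the gas phase and the conductor-like model of acetonitrile: the gap (the methyl member's barrier less the ethoxy member's) goes from +1.9 kcal/mol to +1.7 kcal/mol and so moves by 0.2 kcal/mol. Across 266 counted pairs of 274 reactions in this class, the sizes of the moves have these medians: 4.0 kcal/mol for a barrier, 0.4 kcal/mol for a gap; for eight of ten gaps the move is 0.8 kcal/mol or less; of the 183 pairs whose gap is called in the gas phase, the order in the conductor-like model of acetonitrile is the same in 162, the reverse in 1 and too close to call in 20; this pair is one of those counted. For a further pair of this class, what the gap is in the gas phase serves as the estimate in the conductor-like model of acetonitrile, and eight of ten stay within 0.8 kcal/mol of that; the barriers themselves move at least twice as far: 4.0 kcal/mol in the median against 0.4 kcal/mol; what is counted is what the change of medium does to a pair's gap, not the error of the continuum model. This pair's gap moves by 0.2 kcal/mol, within the allowance of 0.8 kcal/mol; the order of the two holds, with the ethoxy member the lower in the gas phase as in the conductor-like model of acetonitrile.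

How often such an estimate holds was counted on some computed cases of the class; for further cases it may hold less often.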